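The bonds to be made and broken stand in `C[C:1]#[N+:3][O-:4].CN(C)C(=O)[C:8]#[N:2]>>CN(C)C(=O)[c:8]1[o:4][n:3][c:1](C)[n:2]1`: C1-N2 and O4-C8 are to be made, and no pair of bonded atoms comes apart. As drawn, from left to right, this step is a 1,3-dipolar cycloaddition of a nitrile oxide to a nitrile.

Two molecules stand on the left. In the nitrile oxide, the chain runs from C1 through N3 to O4, with a triple bond between C1 and N3 and a single bond between N3 and O4. N3 carries a formal positive charge and O4 a formal negative charge, and C1 bears a methyl group. In the nitrile, C8 and N2 share a triple bond. N2 is the terminal atom, and C8 is bonded to the carbonyl carbon of a dimethylamide group. One neutral molecule stands on the right, an oxadiazole whose ring of five atoms runs from C8 through O4, N3, C1 and N2 back to C8. The new bond C1-N2 joins the carbon of the nitrile oxide to the nitrogen of the nitrile, and the new bond O4-C8 joins the oxygen of the nitrile oxide to the nitrile carbon. The former triple bonds C1-N3 and N2-C8 are drawn as ring bonds of the oxadiazole, and the formal charges of the left side are gone.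

Electronic energies in the gas phase are used throughout; a reaction energy is the difference between the separate, relaxed molecules of the two sides; only the level of the energy changes: the geometries are those of B3LYP-D3(BJ)/def2-SVP. For this step the calculation gives a reaction energy of -54.3 kcal/mol at B3LYP-D3(BJ)/def2-SVP and of -48.4 kcal/mol at B3LYP-D3(BJ)/def2-TZVP; the shift is +5.9 kcal/mol. Among the 66 steps counted for this class, the median shift is +5.7 kcal/mol and eight of ten fall between +4.7 kcal/mol and +6.2 kcal/mol; among those counted, this step lies inside that span. For a further step in this class, the reaction energy at B3LYP-D3(BJ)/def2-TZVP is estimated as the one at B3LYP-D3(BJ)/def2-SVP plus 5.7 kcal/mol, usually to within 1.0 kcal/mol, that span's farthest reach from its median; such a margin covers the move from one level to the other and says nothing of the error left at the second. Applied to this step, the rule turns -54.3 kcal/mol into -48.6 kcal/mol (plus 5.7 kcal/mol), against -48.4 kcal/mol at B3LYP-D3(BJ)/def2-TZVP, a gap of 0.2 kcal/mol, inside the margin.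

How often such an estimate holds was counted on some computed cases of the class; for further cases it may hold less often.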